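`C[Si](C)(C)C[C:5]1=[CH:8][C@H:2]2O[C@@H:1]1[CH:9]=[CH:6]2>>C[Si](C)(C)C[C:5]#[CH:8].o1[cH:2][cH:6][cH:9][cH:1]1`

`Fc1cc(F)cc([C:5]2=[CH:8][C@@H:2]3O[C@H:1]2[CH:9]=[CH:6]3)c1>>Fc1cc(F)cc([C:5]#[CH:8])c1.o1[cH:2][cH:6][cH:9][cH:1]1`

Each of the two reactions drawn here, read from left to right, is a retro-Diels-Alder loss of an alkyne from a 7-oxanorbornadiene to a furan.

The one change between the two structures is the group on C5. The (trimethylsilyl)methyl member has a methylene carbon between C5 and silicon, and the silicon carries three methyl groups. The 3,5-difluorophenyl member has C5 joined directly to a carbon of a benzene ring that bears two fluorines, each meta to that carbon. The rest of the starting bicycle is the same in both. The six carbons C1, C5, C8, C2, C6 and C9 make up a six-membered ring, and an oxygen bridges C1 and C2. C5 and C8 are joined by a double bond, as are C6 and C9.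

The same two bonds go in both reactions: C2-C8 breaks and C1-C5 breaks. No bond forms between atoms that start unbonded. The changed group stands directly on C5, an atom that gives up its bond to C1. C8, at the other end of the alkene, carries a hydrogen. In the ring that remains, C6-C9 drops to a single bond, while C2-C6 and C9-C1 each rise to a double bond. C5-C8 rises to a triple bond. The atoms C1, C9, C6, C2 and the oxygen make up the five-membered ring of furan, the same product for both members. The other product is a terminal alkyne that keeps the group on C5 and the hydrogen on C8.

No structure is optimised anew for the other kind of energy: geometries and harmonic frequencies are those of B3LYP-D3(BJ)/def2-SVP; no lower barrier is named where the two lie within 1.0 kcal/mol; the level and the medium stay the same throughout: B3LYP-D3(BJ)/def2-SVP, in the gas phase; for either member a barrier is the height above the reactant at its lowest located minimum; for the free energies every molecule counts as an ideal gas at 1 atm and 298.15 K.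

The barriers in electronic energy are 35.4 kcal/mol for the (trimethylsilyl)methyl member and 35.0 kcal/mol for the 3,5-difluorophenyl member: the two lie 0.4 kcal/mol apart, too close to call.

In free energy the calculation gives 32.1 kcal/mol for the (trimethylsilyl)methyl member and 30.9 kcal/mol for the 3,5-difluorophenyl member: the two lie 1.2 kcal/mol apart, and the 3,5-difluorophenyl member has the lower barrier.

Going from electronic energy to free energy, the barrier of the (trimethylsilyl)methyl member moves by -3.3 kcal/mol, that of the 3,5-difluorophenyl member by -4.1 kcal/mol; with its sign, as the 3,5-difluorophenyl member's barrier less the (trimethylsilyl)methyl member's, the gap reads -0.4 kcal/mol and then -1.2 kcal/mol: a move of 0.8 kcal/mol.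

Among 202 counted pairs that 157 reactions of the class form, the median size of a barrier's move is 3.7 kcal/mol, that of a gap's move 0.2 kcal/mol; 0.5 kcal/mol or less is the move of eight gaps in ten; among the 95 pairs with a called gap in electronic energy the order is the same in free energy for 82, the other way round for none and too close to call for 13; this pair is among those counted.

For a further pair of this class, the estimate of the gap in free energy is the gap in electronic energy, to within 0.5 kcal/mol in eight cases of ten; the barriers themselves move at least twice as far: 3.7 kcal/mol in the median against 0.2 kcal/mol; none of these numbers says how accurate the harmonic treatment is.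

For this pair the gap's move is 0.8 kcal/mol: beyond the 0.5 kcal/mol that covers eight cases of ten; in electronic energy the two are too close to call; in free energy the 3,5-difluorophenyl member has the lower barrier.

How often such an estimate holds was counted on some computed cases of the class; for further cases it may hold less often.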